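What could the forecaster see, and what was hidden from it? It had the two drawn molecules, the product, and the list of bonds that change; it had no energy, no length and no bond order. The reaction reads `N=[C:4]=[O:1].O=[CH:6][NH2:9]>>[H]/N=[C:4](/[O:1][CH:6]=O)[NH2:9]`. To fix the names: partner A is `N=[C:4]=[O:1]`, which bears O1 and C4, and partner B is `[NH2:9][CH:6]=O`, which bears C6 and N9.

What do the drawings alone settle? C4-N9 forms, C6-O1 forms, and N9-C6 breaks. The formyl group therefore leaves nitrogen and ends up on oxygen. The four reacting atoms C4, N9, C6 and O1 close a ring of four atoms at the transition state.

How high a barrier would follow from that? The forecaster reasoned that the central carbon of the isocyanate would be a strong electrophile. It reasoned that the amide nitrogen would be a weakened nucleophile, since its lone pair was thought to be shared with the formyl carbonyl group. The isocyanate oxygen was expected to attack the formyl carbon only reluctantly. The forecaster argued that a ring of four atoms would be cramped and should give poor overlap, so the climb should exceed that of a simple addition. It thought that the reactive carbon and the restored carbonyl group would temper the cost.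

And the geometry? The forecaster expected the new bond from nitrogen to carbon to be the further developed, and it expected the bond from oxygen to the formyl carbon to be still long. The forecaster concluded that a transition state with such unequal bonds should lie centrally between the two ends.

Which lengths does the saddle point have? The calculation gives C4-N9 at 1.56 Å and C6-O1 at 1.83 Å and N9-C6 at 1.66 Å at the transition state. For scale, the ends of the path show N9-C6 measuring 1.36 Å at the reactant end of the path, and then C4-N9 measuring 1.37 Å at the product end of the path and C6-O1 measuring 1.34 Å.

Lengths are one thing; how much bonding do they carry? A convention is needed here: the bond orders are of Wiberg's kind, in the IAO basis and the charges are IAO charges, at B3LYP-D3(BJ)/def2-SVP. On that footing, the bond order of C4-N9 at the transition state, 0.77, is larger than that of C6-O1, 0.41. The calculation also finds that the three forming and breaking bonds have made 50% of their change in bond order on average at the transition state. As for the form of the path, the path runs in two stages through a single transition state, with no minimum between them.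

Does charge move between the molecules? According to the calculation, partner B has given up 0.29 e of charge at the transition state.

Now the energy, and again a convention comes before the number: what follows is electronic energy at ωB97M-V/def2-TZVP on geometries from B3LYP-D3(BJ)/def2-SVP in the gas phase wherever nothing else is named, with each barrier counted from the complex of the two partners. The calculation gives a barrier of 47.1 kcal/mol in electronic energy above the complex of the two partners at ωB97M-V/def2-TZVP//B3LYP-D3(BJ)/def2-SVP in the gas phase. Across the whole step it gives a reaction energy of 8.5 kcal/mol in electronic energy between the minima at the two ends of the path at ωB97M-V/def2-TZVP//B3LYP-D3(BJ)/def2-SVP in the gas phase.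

What goes into such a climb? In the calculation, the 36.3 kcal/mol of electronic energy to distort partner A, the 33.1 kcal/mol of electronic energy to distort partner B and the electronic interaction energy of -25.7 kcal/mol between them add up to the barrier of 43.7 kcal/mol in electronic energy above the separated molecules at B3LYP-D3(BJ)/def2-SVP in the gas phase.

That leaves the guesses, one by one. On the height: the blind forecast of 38.0 kcal/mol for the barrier in electronic energy above the complex of the two partners at ωB97M-V/def2-TZVP//B3LYP-D3(BJ)/def2-SVP in the gas phase came out 9.1 kcal/mol too low. On the bond from nitrogen to the isocyanate carbon: the blind forecast of 1.55 Å for C4-N9 at the transition state came out 0.01 Å too short, which counts as a hit. On the bond from oxygen to the formyl carbon: the forecast of 1.90 Å for C6-O1 came out 0.07 Å too long, which counts as a hit. On the place of the saddle point along the path: the blind forecast that the transition state would be central holds: this is a central transition state.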